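The groups at the reacting atoms can be read straight off the drawing: `C[C@@H](c1ccc([N+](=O)[O-])cc1)[CH:2]=[O+:9][BH3-:5]>>C[C@@H](c1ccc([N+](=O)[O-])cc1)[CH2:2][O:9][BH2:5]`. On the left stands an aldehyde whose oxygen, O9, is bonded to boron. C2, the carbonyl carbon, carries one hydrogen and a neighbouring saturated carbon. That neighbour bears a methyl group, a hydrogen and a benzene ring with a nitro group at the position opposite the chain. C2 is drawn double-bonded to O9. O9 carries a formal plus charge, and its neighbour B5 a formal minus charge. B5 carries three hydrogens, and H5 is one of them. There is no carbon group on boron. The hydrogen that moves is H5: the B5-H5 bond breaks and the H5-C2 bond forms, in the same step and inside one molecule. In that same step the C2-O9 bond drops to a single bond. The product has no formal charges outside the nitro group: C2 now bears two hydrogens, O9 is a plain oxygen linking C2 to B5, and B5 has two hydrogens left. 37 reactions that we have computed ourselves make up a card (a summary in numbers, counted over reactions of one class) of this reaction's class: each is, as drawn, a hydride shift from boron to carbon in the Lewis adduct of a borane and a carbonyl compound; these reactions all start from the adduct of an aldehyde whose formyl group stands on a saturated carbon, and borane or dimethylborane, and have their barrier counted from that adduct, not from the free reactants. Energies are electronic energies at ωB97M-V/def2-TZVP//B3LYP-D3(BJ)/def2-SVP in the gas phase; a barrier counts from the minimum at the reactant end of the path. The card's barriers have a median of 13.3 kcal/mol; eight of ten lie between 11.0 kcal/mol and 14.1 kcal/mol. Estimating each member by the median of all the others gives a mean absolute error of 0.9 kcal/mol, and 86% of the members come out within two kcal/mol. The estimate for this reaction is 13.3 kcal/mol: the median of the members beside it. Calculated, this reaction's barrier is 13.4 kcal/mol. Against the card's middle eight tenths this barrier lies inside the span. The estimate came out 0.1 kcal/mol too low, a miss smaller than the card's mean error of 0.9 kcal/mol. At the saddle point, H5-C2: between 1.94 Å and 2.12 Å in eight of ten of the card's reactions, 2.07 Å by the card's estimate, 2.14 Å in the calculation; B5-H5: between 1.24 Å and 1.26 Å in eight of ten of the card's reactions, 1.24 Å by the card's estimate, 1.24 Å in the calculation.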